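`c1ccc([C:1]#[N+:6][S-:2])cc1.COCC[C:7]#[CH:8]>>COCC[c:7]1[c:1](-c2ccccc2)[n:6][s:2][cH:8]1`

`c1ccc([C:1]#[N+:6][S-:2])cc1.COC(=O)CC[C:7]#[CH:8]>>COC(=O)CC[c:7]1[c:1](-c2ccccc2)[n:6][s:2][cH:8]1`

As drawn, from left to right, either reaction is a 1,3-dipolar cycloaddition of a nitrile sulfide to an alkyne.

The one change between the two drawings is at the end of the alkyne's side chain: the methoxymethyl member has a chain that ends in a methyl ether, and the (methoxycarbonyl)methyl member has a chain that ends in a methyl ester. The other reactant is the same in both. It is benzonitrile sulfide: a phenyl ring on C1, C1 triple-bonded to N6, and N6 bonded to S2, with the positive charge drawn on N6 and the negative charge on S2. Each alkyne is terminal, with C7 and C8 as its triple bond; C8 carries a hydrogen and C7 carries the side chain.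

In both reactions two bonds form, C1-C7 and S2-C8. No bond breaks. C1-N6 and C7-C8 are drawn as triple bonds in the reactants and stand as ring bonds in the products.

The varied group sits on no reacting atom but on an atom next to one. C7 carries a methylene, and that methylene carries the varied group: a methylene with a methoxy group in one member, a methylene with a methyl ester group in the other.

Each product is an isothiazole, a five-membered ring of C1, N6, S2, C8 and C7, with no formal charges. The phenyl ring stands on C1, the hydrogen on C8 and the side chain, unchanged, on C7.

A barrier means, for both members, the height above the separated molecules; the barriers are given in electronic energy, all of them at B3LYP-D3(BJ)/def2-SVP; two barriers that lie 1.0 kcal/mol or less apart count as too close to call; each structure is the one optimised in the gas phase, with the solvent model added by a single-point calculation.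

In the gas phase one finds a barrier of 8.6 kcal/mol for the methoxymethyl member and of 7.3 kcal/mol for the (methoxycarbonyl)methyl member; the gap is 1.3 kcal/mol, and the lower barrier is the (methoxycarbonyl)methyl member's.

In a conductor-like polarizable continuum model of acetonitrile the calculation gives 10.8 kcal/mol for the methoxymethyl member and 9.9 kcal/mol for the (methoxycarbonyl)methyl member; with 0.9 kcal/mol between the two, the barriers are too close to call.

With the change of medium the methoxymethyl member's barrier moves by +2.2 kcal/mol and the (methoxycarbonyl)methyl member's by +2.6 kcal/mol; the gap, the (methoxycarbonyl)methyl member's barrier less the methoxymethyl member's, goes from -1.3 kcal/mol to -0.9 kcal/mol: a move of 0.4 kcal/mol.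

For the 343 pairs counted in this class, which 273 reactions make up, a gap moves by 0.2 kcal/mol in the median where a barrier moves by 2.4 kcal/mol (sizes alone), and by 0.6 kcal/mol or less in eight pairs of ten; 116 of the pairs have a gap that is called in the gas phase: in the conductor-like model of acetonitrile the order is kept in 87 of these, turned round in none and too close to call in 29; the count takes in this pair too.

Turning to a further pair of the class, the gap in the conductor-like model of acetonitrile is estimated as the gap in the gas phase, plus or minus 0.6 kcal/mol in eight cases of ten; the barriers themselves move at least twice as far: 2.4 kcal/mol in the median against 0.2 kcal/mol; the 0.6 kcal/mol comes from the spread of the gaps' moves and says nothing of the error of the continuum model.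

The gap of this pair moves by 0.4 kcal/mol, which lies within the 0.6 kcal/mol that covers eight cases of ten; and the order that is called in the gas phase cannot be called in the conductor-like model of acetonitrile.

How often such an estimate holds was counted on some computed cases of the class; for further cases it may hold less often.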